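`[H]/[N:6]=[C:9](\N)[CH2:4][CH:7](C)[NH:3]C`

Let us look at what is drawn. C9 carries an amino group and a double bond to N6, and N6 bears a single hydrogen. C4 is a methylene group between C9 and C7. C7 bears a methyl group and N3, and N3 bears a methyl group and H3. Written out, the step is `[H]/[N:6]=[C:9](\N)[CH2:4][CH:7](C)[NH:3]C>>N[C:9]([NH2:6])=[CH2:4].C/[N:3]=[CH:7]/C`.

Across the arrow we read six changes. N6-H3 forms, N3-H3 breaks and C7-C4 breaks. C7-N3 rises to a double bond, C9-C4 rises to a double bond, and C9-N6 drops to a single bond. So the molecule comes apart into two fragments, one holding C9, C4 and N6, the other holding C7 and N3. At the transition state the reacting atoms form a ring of six atoms.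

The forecaster pictured a cyclic shift of H3 from N3 to N6 coupled to fragmentation at C7-C4. The forecaster reasoned that the barrier would be set mostly by moving H3 across the ring while the C7-C4 sigma bond stretched. The forecaster expected N3-H3 to change before N6-H3. The path should run in two stages over one transition state, with hydrogen transfer first and fragmentation second. The transition state should be central along the whole path.

Before any numbers we fix our terms. The level is B3LYP-D3(BJ)/def2-SVP in the gas phase and the energies are given in electronic energy, unless something else is named; a barrier is counted from the minimum at the reactant end of the path. Charges are IAO charges and bond orders are Wiberg bond orders in the IAO basis.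

How high does the path climb? The calculation gives a barrier of 35.8 kcal/mol in electronic energy above the minimum at the reactant end of the path at B3LYP-D3(BJ)/def2-SVP in the gas phase. Beside it stands a barrier of 41.8 kcal/mol in electronic energy above the minimum at the reactant end of the path at ωB97M-V/def2-TZVP//B3LYP-D3(BJ)/def2-SVP in the gas phase. As for the height of that climb, the blind forecast of 37.0 kcal/mol for the barrier in electronic energy above the minimum at the reactant end of the path at B3LYP-D3(BJ)/def2-SVP in the gas phase was 1.2 kcal/mol too high, which counts as a hit.

Where does the transition state lie? The transition state comes at 44% of the stretch of the path in which the bonds change. The blind forecast that the transition state would be central does not hold: judged by how far the bond changes have come, the transition state is late.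

Do N3-H3 and N6-H3 change together or one after the other? N3-H3 is half changed at 39% of the stretch of the path in which the bonds change, and N6-H3 is half changed at 39% of that stretch. At the transition state, N3-H3 and N6-H3 are about equally far along. On the sequence of these two bonds, the blind forecast that N3-H3 would change before N6-H3 along the path does not hold: along the path N3-H3 and N6-H3 change together.

And what about C7-C4? C7-C4 is half changed at 44% of the stretch of the path in which the bonds change. At the transition state, C7-C4 is less advanced than N3-H3. For the course of the path as a whole, the blind forecast that the path would run in two stages does not hold: the path runs in one stage.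

We walk on and look at H3 between N3 and N6, and at C7-C4: at 51% of the stretch of the path in which the bonds change the electronic energy at B3LYP-D3(BJ)/def2-SVP in the gas phase is 35.0 kcal/mol above the minimum at the reactant end of the path, with N6-H3 at 1.09 Å (bond order 0.69), N3-H3 at 1.57 Å (0.22), C7-C4 at 2.13 Å (0.37). We keep our eyes on N6, N3, C7 and C4: at 99% of that stretch the energy is 25.5 kcal/mol, with N6-H3 at 1.04 Å (bond order 0.81), N3-H3 at 1.82 Å (0.10), C7-C4 at 2.66 Å (0.07). The point at 99% of that stretch is not the path's end: its energy stands 8.3 kcal/mol above the minimum at the product end of the path. The step as drawn has a reaction energy in electronic energy between the minima at the two ends of the path at B3LYP-D3(BJ)/def2-SVP in the gas phase that comes to 17.2 kcal/mol.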